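As drawn, the groups on and next to the reacting atoms can be read directly from the reaction `C[C@@:9]1(c2ccoc2)[CH2:6][O:7][C:2]1=O>>C[C:9](c1ccoc1)=[C:2]=O.[CH2:6]=[O:7]`. As drawn, from left to right, this step is a [2+2] cycloreversion of a beta-lactone to a ketene and a carbonyl compound. The reactant `C[C@@:9]1(c2ccoc2)[CH2:6][O:7][C:2]1=O` is built on a four-membered ring of C9, C6, O7 and C2. C9 is a quaternary carbon and a stereocentre: outside the ring it bears a methyl group and a furan ring, the furan joined through a carbon that is separated from the furan oxygen by one further carbon. C6 is a methylene group between C9 and O7, with two hydrogens and no further substituent. O7 is the ring oxygen of the lactone, bonded to C6 and C2. C2 is the carbonyl carbon of that lactone: it bears its exocyclic oxygen, is bonded to O7 and C9 within the ring, and carries no hydrogen. The methyl group and the furan therefore both stand on C9, directly beside C6 and C2. Across the step two bonds break, C9-C6 and O7-C2, and the four-membered ring gives two molecules. C9-C2 rises to a double bond, and C6-O7 rises to a double bond. One product, `C[C:9](=[C:2]=O)c1ccoc1`, is a ketene: C9 now bears the methyl group, the furan and a double bond to C2, and C2 bears double bonds to C9 and to its oxygen. The other product, `C=O`, is formaldehyde. The furan ring and the methyl group are drawn unchanged on both sides, and C9 is a stereocentre in the reactant alone.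

Counted from the reactant at its lowest located minimum: electronic energies, gas phase, geometries from B3LYP-D3(BJ)/def2-SVP throughout. This step's barrier reads 62.4 kcal/mol at M06-2X/def2-TZVP and 63.6 kcal/mol at ωB97M-V/def2-TZVP, a move by +1.2 kcal/mol. That move has a median of +0.7 kcal/mol in its class (164 steps computed alike) and runs from +0.1 kcal/mol to +1.6 kcal/mol in eight of ten: this step lies inside that span. The barrier at M06-2X/def2-TZVP with the class's median added came within 0.9 kcal/mol of the barrier at ωB97M-V/def2-TZVP in eight of ten or more of these steps: allow for as much on a next step of the class. This step's own sum, 63.1 kcal/mol, misses its barrier at ωB97M-V/def2-TZVP by 0.5 kcal/mol: within the allowance; without the median added the miss is 1.2 kcal/mol; this step is itself among the 164 steps counted.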